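Notes on a cyclobutenone pair, starting from the drawings: `C[Si](C)(C)[C@@H:6]1[C:7](=O)[CH:3]=[C:2]1C(F)F` is the difluoromethyl member and `C[Si](C)(C)[C@H:6]1[C:7](=O)[CH:3]=[C:2]1Br` is the bromo member. The four-membered ring runs C6, C7, C3, C2. C6 carries the trimethylsilyl group and a hydrogen, C7 is the carbonyl carbon, C3 carries a hydrogen, and C2 carries the one group that differs. The ring opens at C7-C6, which breaks, and C7 ends as the ketene carbon. C7-C3 rises to a double bond, C2-C6 rises to a double bond, and C3-C2 drops to a single bond. The varied group sits on neither end of the breaking bond. C2 is next to C6, and both of its ring bonds change order.

The forecaster expected the lone pairs on bromine to feed into the enone at C2 and stabilise the reactant. It reasoned that this stabilisation would be partly lost in the transition state and would raise the bromo barrier. The forecaster argued that the difluoromethyl group could only withdraw inductively and would act on reactant and transition state fairly evenly. The forecaster concluded that the difluoromethyl member would have the lower barrier and guessed a size for the gap.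

Conventions for the energies: barriers are counted from the reactant at its lowest located minimum; unless something else is named they are given in electronic energy, in the gas phase, at ωB97M-V/def2-TZVP//B3LYP-D3(BJ)/def2-SVP. The blind forecast that the difluoromethyl member would have the lower barrier does not hold: the barrier in electronic energy above the reactant at its lowest located minimum at ωB97M-V/def2-TZVP//B3LYP-D3(BJ)/def2-SVP in the gas phase for the difluoromethyl member, 29.3 kcal/mol, is higher than that for the bromo member, 26.3 kcal/mol. On the size of the gap, the blind forecast of 1.5 kcal/mol for the gap by which the difluoromethyl member would lie below the other, both barriers taken in electronic energy above the reactant at its lowest located minimum at ωB97M-V/def2-TZVP//B3LYP-D3(BJ)/def2-SVP in the gas phase, came out 4.5 kcal/mol too large. Read from one member to the other, the barrier in electronic energy above the reactant at its lowest located minimum at ωB97M-V/def2-TZVP//B3LYP-D3(BJ)/def2-SVP in the gas phase of the bromo member lies 3.0 kcal/mol below that of the difluoromethyl member.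

Now the saddle points, starting with the one bond that breaks. C7-C6 at the transition state of the difluoromethyl member, 2.10 Å, and that bond at the transition state of the bromo member, 2.13 Å, are about the same. A note for the bond bookkeeping: bond orders are Wiberg bond orders in the IAO basis, at B3LYP-D3(BJ)/def2-SVP. As for the position along the path, the transition state is central in both members.

Next, where the step ends, with the ring open in both members: the reaction energy in electronic energy between the separate, relaxed molecules of the two sides at ωB97M-V/def2-TZVP//B3LYP-D3(BJ)/def2-SVP in the gas phase for the difluoromethyl member, -1.5 kcal/mol, and that for the bromo member, -1.6 kcal/mol, are about the same.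

Last, the geometry level, for comparison with the barriers above: the barrier in electronic energy above the reactant at its lowest located minimum at B3LYP-D3(BJ)/def2-SVP in the gas phase for the bromo member, 22.5 kcal/mol, is lower than that for the difluoromethyl member, 26.1 kcal/mol.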